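`C[O:2][C@@H:5]1[C@H:1]([n:4]2nc(Oc3cc(C(F)(F)F)ccn3)c3c(N)ncnc32)[CH2:8][CH2:3][CH2:6][CH2:7]1`

From the trifluoromethyl group, the walk along the drawing passes the pyridine ring, an ether oxygen and a fused heteroaromatic core bearing an amino group, and it reaches N4, which is bonded to C1 of a saturated carbocycle. C5, the neighbour of C1, carries the methoxy group through O2. The atoms C5, C7, C6, C3, C8 and C1 form the moving part, and together they make up the whole of that carbocycle. The step is a cyclohexane ring passing out of its chair. In the chair, O2 on C5 is equatorial and N4 on C1 is axial. Both energies and geometries were obtained with a neural network potential named OrbMol v2.

The forecaster saw a somewhat strained chair, with the fused ring system lying over the hydrogens on its own face of the ring, though its flatness let it turn edge-on and soften that contact. The unsubstituted ring served as the baseline, and both its barrier and its twist-boat were adjusted from there. Leaving the chair was thought to swing N4 outward towards a pseudo-equatorial direction, releasing some of that strain and lowering the end state a little. The transition region was given a share of the same relief, but eclipsing around the crowded C1-C5 bond counted against it. The ring was judged able to flatten in the direction that kept that bond staggered, and the barrier was put only slightly below the parent value. The aryloxy arm, the amino group and the trifluoromethyl pyridine were treated as spectators, while the methoxy group was allowed to rotate away from the heteroaromatic lone pair.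

The potential aims to copy ωB97M-V with def2-TZVPD. The ring sets out as a chair and ends as a boat-like form. Barriers count from the starting form, in gas-phase electronic energy. The calculation places a saddle point 9.4 kcal/mol above the start. The path started from one initial conformer. For the barrier the guess stood at 10.0 kcal/mol, 0.6 kcal/mol too high. The second minimum sits 5.4 kcal/mol above the first, and that leaves a barrier of 4.0 kcal/mol for the way back. The forecast of 4.5 kcal/mol for the end minus the start proved 0.9 kcal/mol too low. At the saddle point the total pucker of the ring comes to 0.57 Å; it is 0.54 Å in the chair and 0.72 Å in the boat-like form. A chair with an axial group need not be the lower of the ring's two chairs. The inverted chair lies beyond this step and was left out.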